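`N#CC[C:2]1=[CH:6][C@H:7](c2ccccc2)[O:1][C:5](=O)[CH2:8]1`

Two bonds have to break in this step, C8-C5 and C7-O1, and none is drawn as forming: `N#CC[C:2]1=[CH:6][C@H:7](c2ccccc2)[O:1][C:5](=O)[CH2:8]1>>N#CC[C:2](/[CH:6]=[CH:7]\c1ccccc1)=[CH2:8].O=[C:5]=[O:1]`. The step drawn here, read from left to right, is a retro-hetero-Diels-Alder loss of carbon dioxide from a 3,6-dihydro-2-pyranone to a diene. The reactant's ring has six atoms, and it bears a phenyl group and a cyanomethyl group. C5 leaves with O1 and its carbonyl oxygen as carbon dioxide, and O1-C5 rises to a double bond. In the remaining chain, C8-C2 and C6-C7 each rise to a double bond, and C2-C6 drops to a single bond, which leaves a diene bearing the phenyl group at C7 and the cyanomethyl group at C2.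

How high is the saddle point that carries these changes, and what becomes of that height as the kind of energy changes from one to the next? Barriers are counted from the reactant at its lowest located minimum; unless something else is named they are given in electronic energy, in the gas phase, at ωB97M-V/def2-TZVP//B3LYP-D3(BJ)/def2-SVP. The calculation finds a 45.4 kcal/mol barrier in electronic energy above the reactant at its lowest located minimum at ωB97M-V/def2-TZVP//B3LYP-D3(BJ)/def2-SVP in the gas phase for this saddle point.

What becomes of that figure with zero-point energy? With zero-point energy included, the step has a 42.6 kcal/mol barrier in electronic energy with zero-point energy above the reactant at its lowest located minimum at ωB97M-V/def2-TZVP//B3LYP-D3(BJ)/def2-SVP in the gas phase. Seen as a shift, going from electronic energy to electronic energy with zero-point energy at B3LYP-D3(BJ)/def2-SVP in the gas phase lowers the barrier, counted from the reactant at its lowest located minimum, by 2.7 kcal/mol. How does enthalpy place the same saddle point? The saddle point then carries a 42.9 kcal/mol barrier in enthalpy above the reactant at its lowest located minimum at ωB97M-V/def2-TZVP//B3LYP-D3(BJ)/def2-SVP in the gas phase. As a shift, going from electronic energy to enthalpy at B3LYP-D3(BJ)/def2-SVP in the gas phase lowers the barrier, counted from the reactant at its lowest located minimum, by 2.4 kcal/mol.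

Free energy comes next, first with every vibration treated as harmonic. The step shows a 43.1 kcal/mol barrier in free energy (harmonic, 1 atm) above the reactant at its lowest located minimum at ωB97M-V/def2-TZVP//B3LYP-D3(BJ)/def2-SVP in the gas phase. The treatment of low modes after Grimme gives each vibration an entropy between that of a harmonic oscillator and that of a free rotor, closer to the rotor the softer the vibration, and leaves zero-point energy and enthalpy harmonic. With this treatment the step has a 42.7 kcal/mol barrier in free energy (low modes after Grimme, 1 atm) above the reactant at its lowest located minimum at ωB97M-V/def2-TZVP//B3LYP-D3(BJ)/def2-SVP in the gas phase.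

The last choice on this line is the standard state. For the harmonic free energy the step then has a 43.1 kcal/mol barrier in free energy (harmonic, 1 M) above the reactant at its lowest located minimum at ωB97M-V/def2-TZVP//B3LYP-D3(BJ)/def2-SVP in the gas phase. For the low-mode treatment it has a 42.7 kcal/mol barrier in free energy (low modes after Grimme, 1 M) above the reactant at its lowest located minimum at ωB97M-V/def2-TZVP//B3LYP-D3(BJ)/def2-SVP in the gas phase.

Where does the step lead once carbon dioxide has left? The step has a 1.2 kcal/mol reaction energy in electronic energy between the minima at the two ends of the path at ωB97M-V/def2-TZVP//B3LYP-D3(BJ)/def2-SVP in the gas phase. The path also shows a -0.3 kcal/mol reaction energy in electronic energy between the minima at the two ends of the path at B3LYP-D3(BJ)/def2-SVP in the gas phase.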